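The question is which bonds change in the step `C[C@:9]12[C@@H](Oc3ccccc3)C[C@H:7]([CH:4]=[N:8]1)[N:5]=[N:1]2>>C[C:9]1=[N:8][CH:4]=[CH:7]C[C@@H]1Oc1ccccc1.[N:5]#[N:1]` and what its barrier comes to. C9 carries a methyl group and is bonded to N1, to N8 and to the ring carbon that bears the phenoxy group; C7 carries one hydrogen and is bonded to N5, to C4 and to a methylene carbon, the neighbour of that phenoxy-bearing carbon. As drawn, from left to right, this step is a retro-Diels-Alder loss of dinitrogen from the bridged adduct of an azine and an alkene or allene. The reactant `C[C@@:9]12[N:8]=[CH:4][C@@H:7](C[C@@H]1Oc1ccccc1)[N:5]=[N:1]2` is a bicycle with C9 and C7 as its bridgeheads. Three bridges of two atoms each join them: N1 and N5, linked by a double bond; N8 and C4, also linked by a double bond; and the saturated pair of the phenoxy-bearing carbon and the methylene carbon. Any two of these bridges make up a six-membered ring. Two bonds break, C9-N1 and N5-C7, and with them the nitrogen bridge is cut off from both bridgeheads. N1 and N5 end as dinitrogen `N#N`, joined by a triple bond. The product `C[C:9]1=[N:8][CH:4]=[CH:7]C[C@@H]1Oc1ccccc1` has one six-membered ring besides the phenyl: C4-N8 drops to a single bond, C9-N8 rises to a double bond, leaving C9 with the methyl group and the phenoxy-bearing carbon, and C7-C4 rises to a double bond, leaving C7 with its hydrogen and the methylene carbon. In this class one molecule passes through the saddle point; level, geometries and harmonic frequencies: B3LYP-D3(BJ)/def2-SVP, gas phase; both barriers count from the reactant at its lowest located minimum. No vibration is ever at rest; what all of them keep at absolute zero is the zero-point energy, and its change enters the barrier. This step's correction, -1.8 kcal/mol, is the barrier with zero-point energy, 4.6 kcal/mol, less the electronic barrier, 6.4 kcal/mol. 562 steps of the class are counted: their median correction is -1.9 kcal/mol, and four of five run from -2.0 kcal/mol to -1.7 kcal/mol; this step's correction lies inside that range. An estimate for a further step of the class: its electronic barrier with 1.9 kcal/mol taken off, give or take 0.2 kcal/mol; at least four counted steps in five bear that out. Here: 6.4 kcal/mol less 1.9 kcal/mol leaves 4.5 kcal/mol, against 4.6 kcal/mol computed: 0.1 kcal/mol apart, inside the margin.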